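`C/[N+:6]([CH2-:5])=[CH:3]/C#N.C1[CH:7]=[CH:4]1`

A cyano group sits on C3 of the azomethine ylide `C/[N+:6]([CH2-:5])=[CH:3]/C#N`, and a methyl group sits on N6, right next to it. N6 carries the formal positive charge. C5, at the other end of the ylide, is a methylene end with the formal negative charge.

What does the ylide meet? The alkene `C1[CH:7]=[CH:4]1` is a three-membered ring with one double bond. C7 and C4 are its doubly bonded carbons, and each bears one hydrogen.

What comes out? The product is `C[N:6]1[CH2:5][C@H:4]2C[C@H:7]2[C@@H:3]1C#N`.

As drawn, from left to right, this step is a 1,3-dipolar cycloaddition of an azomethine ylide to an alkene.

Which bonds are new on the product side? C3-C7 forms, and C5-C4 forms.

Which bonds are gone? Two double bonds are lost. C7-C4 drops to a single bond, and the double bond between nitrogen and the cyano-bearing carbon is also a single bond on the product side. The formal charges are gone as well.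

What ring system results? The product is a five-membered ring holding the nitrogen, fused to a three-membered ring. C3, C4 and C7 are stereocentres, each drawn with a defined configuration.

Both reaction energies are differences between the separate, relaxed molecules of the two sides, product side less reactant side; the level is B3LYP-D3(BJ)/def2-SVP in the gas phase, for geometries and harmonic frequencies too; the class is one in which two molecules become one. The electronic reaction energy of this step, -86.5 kcal/mol, becomes -80.3 kcal/mol with zero-point energy: the correction amounts to +6.2 kcal/mol. Every vibration keeps some energy even at absolute zero, its zero-point energy; where two molecules join, part of their translation and rotation turns into new vibrations, which add to the product side's zero-point energy. Over all 22,029 computed steps in which two molecules become one, whatever their class, none larger than 28 non-hydrogen atoms, the middle one of the corrections is +4.5 kcal/mol; four in five stay between +3.4 kcal/mol and +5.6 kcal/mol; a step of an unknown class can go by this: add 4.5 kcal/mol to its electronic reaction energy, give or take 1.1 kcal/mol. That count is mostly of cycloadditions, though, and a whole class of any kind can lie outside its margin. +5.2 kcal/mol is the median correction of 449 counted steps of this one class; four in five of them lie from +4.6 kcal/mol to +6.3 kcal/mol; this step's own correction lies inside that range. For a further step of the class: add 5.2 kcal/mol to its electronic reaction energy to obtain the one with zero-point energy; margin 1.1 kcal/mol, as far as that range reaches from the median; the margins told here describe the correction's spread, not the reaction energy's accuracy. Here the rule by the count of molecules yields -82.0 kcal/mol and the calculation -80.3 kcal/mol: a gap of 1.7 kcal/mol, outside that rule's margin of 1.1 kcal/mol. By the class's median, -86.5 kcal/mol plus 5.2 kcal/mol, the estimate for this step is -81.3 kcal/mol: a gap of 1.0 kcal/mol to the computed -80.3 kcal/mol, inside the class's margin of 1.1 kcal/mol; on this step the class's rule is the closer of the two.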